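`Fc1c(F)c(F)c(C2([S@H+:9][SiH2-:1])CC2)c(F)c1F>>Fc1c(F)c(F)c(C2([S:9][SiH3:1])CC2)c(F)c1F`

`CC(C)(C)C1([S@@H+:9][SiH2-:1])CC1>>CC(C)(C)C1([S:9][SiH3:1])CC1`

The two reactions drawn here belong to one class: read from left to right, each is a shift of a hydrogen from sulfur to silicon in the Lewis adduct of a silylene with a single thiol molecule, the second half of the insertion into the S-H bond, computed in the gas phase.

The single change between the two structures is the group on the cyclopropane ring: the pentafluorophenyl member carries a benzene ring with five fluorine atoms, attached through its remaining ring carbon, and the tert-butyl member carries a quaternary carbon with three methyl groups. In each reactant, one carbon of the three-membered ring bears this group and sulfur S9. S9 has a formal positive charge and three bonds: to that ring carbon, to silicon Si1 and to hydrogen H9. Si1 has a formal negative charge and bears two further hydrogens, which stay in place.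

In both reactions the S9-H9 bond breaks and the Si1-H9 bond forms in the same step, and the two formal charges disappear. Si1-S9 is drawn as a single bond on both sides of the arrow. The changed group stands on the ring carbon bonded to S9. No bond of that carbon forms or breaks, and it lies next to S9, a reacting atom. The group itself is attached to no reacting atom: this one ring carbon separates it from S9.

Each product is a neutral silyl sulfide. Its cyclopropane ring and changed group are intact, S9 has two bonds, to the ring carbon and to Si1, and Si1 bears three hydrogens, the former H9 among them.

Two barriers that lie 1.0 kcal/mol or less apart count as too close to call; the energies at both levels rest on the geometries optimised at B3LYP-D3(BJ)/def2-SVP; electronic energy and the gas phase apply to every barrier here; the zero of both barriers is the reactant at its lowest located minimum.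

At B3LYP-D3(BJ)/def2-SVP the barrier is 15.4 kcal/mol for the pentafluorophenyl member and 17.5 kcal/mol for the tert-butyl member; between the two lies a gap of 2.1 kcal/mol, the pentafluorophenyl member being the lower.

The pentafluorophenyl member comes to a barrier of 19.5 kcal/mol at ωB97M-V/def2-TZVP, the tert-butyl member to one of 21.8 kcal/mol; between the two lies a gap of 2.3 kcal/mol, the pentafluorophenyl member being the lower.

From B3LYP-D3(BJ)/def2-SVP to ωB97M-V/def2-TZVP the pentafluorophenyl member's barrier moves by +4.1 kcal/mol and the tert-butyl member's by +4.3 kcal/mol; taken as the tert-butyl member's barrier less the pentafluorophenyl member's, the gap is +2.1 kcal/mol at B3LYP-D3(BJ)/def2-SVP and +2.3 kcal/mol at ωB97M-V/def2-TZVP, a move of 0.2 kcal/mol.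

For the 157 pairs counted in this class, which 136 reactions make up, a gap moves by 0.5 kcal/mol in the median where a barrier moves by 3.8 kcal/mol (sizes alone), and by 0.9 kcal/mol or less in eight pairs of ten; taken over the 58 pairs whose gap is called at B3LYP-D3(BJ)/def2-SVP: the same order at ωB97M-V/def2-TZVP in 46, the other order in 1, too close to call in 11; the class's count takes in this pair too.

When a further pair of the class is taken up, the estimate of the gap at ωB97M-V/def2-TZVP is the gap at B3LYP-D3(BJ)/def2-SVP, to within 0.9 kcal/mol in eight cases of ten; the barriers themselves move at least twice as far: 3.8 kcal/mol in the median against 0.5 kcal/mol; what is counted is what the change of level does to a pair's gap, not the error of either level.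

Worked on this pair: a move of 0.2 kcal/mol, within the allowance of 0.9 kcal/mol; and the order stands: the lower barrier is the pentafluorophenyl member's at B3LYP-D3(BJ)/def2-SVP and at ωB97M-V/def2-TZVP.

How often such an estimate holds was counted on some computed cases of the class; for further cases it may hold less often.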